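The cyano member is `CO[C:6]([O:8][CH2:4][C:3](C#N)=[CH2:1])=[CH2:7]>>CO[C:6](=[O:8])[CH2:7][CH2:1][C:3](C#N)=[CH2:4]`, and the chloro member is `CO[C:6]([O:8][CH2:4][C:3](Cl)=[CH2:1])=[CH2:7]>>CO[C:6](=[O:8])[CH2:7][CH2:1][C:3](Cl)=[CH2:4]`. One class holds both reactions shown: taken from left to right as drawn, either one is a Claisen-type [3,3]-sigmatropic rearrangement of an allyl vinyl or allyl aryl ether, sulfide or amine.

The cyano member and the chloro member share one skeleton and one numbering of the atoms. On the left-hand side of each stands an ether: O8 links C6, which carries a methoxy group and a double bond to the methylene end C7, to C4, the methylene carbon of an allyl unit whose double bond joins C3 to the methylene end C1. On the right-hand side of each stands a methyl ester, with C6 as its carbonyl carbon and O8 as its carbonyl oxygen, and a chain that runs from C6 through C7 and C1 to C3, where C4 now stands as a methylene end. The right-hand side has the new bond C7-C1, and O8-C4 is lost. C6-O8 rises to a double bond and C4-C3 rises to a double bond, while C7-C6 drops to a single bond and C3-C1 drops to a single bond. The one group changed is the substituent on C3: a cyano group in the cyano member, a chlorine atom in the chloro member. On each side it sits on C3, an atom of a double bond, next to C1, an atom of the new bond, and next to C4, an atom of the lost one.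

Lower means more negative or less positive, and a lower member is named only where the two differ by more than 1.0 kcal/mol; gas phase and electronic energy are common to the four reaction energies; at neither level is a structure relaxed again: reactants and products stand as optimised at B3LYP-D3(BJ)/def2-SVP; for both members the reaction energy is taken between the reactant and the product, each at its lowest located minimum, right-hand side less left-hand side. Taken at M06-2X/def2-TZVP, the reaction energy is -36.1 kcal/mol in the cyano member's case and -34.8 kcal/mol in the chloro member's: the cyano member is lower in reaction energy by 1.3 kcal/mol. The cyano member's reaction energy at ωB97M-V/def2-TZVP amounts to -38.7 kcal/mol, the chloro member's to -37.6 kcal/mol; the cyano member's reaction energy is the lower of the two, by 1.1 kcal/mol. The difference, the chloro member's reaction energy less the cyano member's, is itself a reaction energy: that of a formal exchange, the chloro member's reaction run forwards and the cyano member's run backwards. On going from M06-2X/def2-TZVP to ωB97M-V/def2-TZVP the reaction energy of the cyano member shifts by -2.6 kcal/mol, the one of the chloro member by -2.8 kcal/mol; that takes the difference from +1.3 kcal/mol to +1.1 kcal/mol: a change of 0.2 kcal/mol. In this class, where 1,459 pairs of 1,490 reactions are counted, by size, reaction energies shift by 2.6 kcal/mol in the median and differences change by 0.3 kcal/mol; eight in ten differences change by no more than 0.5 kcal/mol; for the 1,037 pairs that can be ranked at M06-2X/def2-TZVP, the ranking at ωB97M-V/def2-TZVP is the same in 982, reversed in none and too close to call in 55; that count includes this pair. Looking ahead to the next pair of this class, the difference at M06-2X/def2-TZVP is kept as the estimate at ωB97M-V/def2-TZVP, with 0.5 kcal/mol either way covering eight cases out of ten; of the 1,037 ranked pairs the ranking survives in 982; for a single reaction energy the median shift is 2.6 kcal/mol, two times the difference's 0.3 kcal/mol or more; what is measured is the change of level, not the error of either level. The rule, applied to this pair, misses by 0.2 kcal/mol, within the 0.5 kcal/mol allowed; the cyano member stays the lower member, at M06-2X/def2-TZVP and at ωB97M-V/def2-TZVP.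

How often such an estimate holds was counted on some computed cases of the class; for further cases it may hold less often.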